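The question is how high the barrier of the step `C1C[N+:3]([O-:2])=[CH:8]C1.C/[CH:5]=[CH:1]/C>>C[C@@H:5]1[C@H:8]2CCC[N:3]2[O:2][C@H:1]1C` stands and what its transition state looks like.

On seeing the structures, the forecaster thought that no sigma bond would break and that two pi bonds would simply become sigma bonds. It reasoned that the step would therefore be strongly exothermic, with a transition state on the reactant side.

The step drawn here, read from left to right, is a 1,3-dipolar cycloaddition of a nitrone to an alkene.

Partner A is `[O-:2][N+:3]1=[CH:8]CCC1`, which bears O2, N3 and C8, and partner B is `C/[CH:5]=[CH:1]/C`, which bears C1 and C5. Partner A is a five-membered ring in which N3 carries a formal positive charge, O2 carries a formal negative charge, and N3 is double-bonded to C8. Partner B is an open chain of four carbons with a trans double bond between C5 and C1 and one methyl group on each of these two atoms. Two bonds form: C8-C5 and O2-C1. C8-N3 drops to a single bond, and C5-C1 drops to a single bond. A new five-membered ring of O2, N3, C8, C5 and C1 closes. The product holds two five-membered rings that share the C8-N3 bond. The methyl groups remain on C1 and C5.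

The forecaster judged the methyl groups to be nearly neutral electronically. It thought of the ring nitrone as unactivated. It expected the methyl groups, pressing against the ring, to push the barrier upward. For the forming bonds, the forecaster argued that C8 would carry the larger coefficient in the frontier orbital of the dipole. It expected both bonds to be long at the transition state, with C8-C5 the shorter of the two. The forecaster concluded that strong exothermicity and long forming bonds would mean an early transition state.

Now to the calculation. Unless something else is named, an energy here is an electronic energy at B3LYP-D3(BJ)/def2-TZVP on geometries from B3LYP-D3(BJ)/def2-SVP in the gas phase and a barrier is counted from the separated molecules. The path has a single stage. The calculation gives a 10.7 kcal/mol barrier above the separated molecules, in electronic energy at B3LYP-D3(BJ)/def2-SVP in the gas phase. The figure for the climb comes out as a 16.0 kcal/mol barrier above the separated molecules, in electronic energy at B3LYP-D3(BJ)/def2-TZVP//B3LYP-D3(BJ)/def2-SVP in the gas phase. The blind forecast of 15.0 kcal/mol for the barrier in electronic energy above the separated molecules at B3LYP-D3(BJ)/def2-TZVP//B3LYP-D3(BJ)/def2-SVP in the gas phase turned out 1.0 kcal/mol too low, which counts as a hit.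

For the whole step, the computed balance is a reaction energy that comes to -22.8 kcal/mol between the separate, relaxed molecules of the two sides, in electronic energy at B3LYP-D3(BJ)/def2-TZVP//B3LYP-D3(BJ)/def2-SVP in the gas phase.

What does it cost to bring the two partners to the saddle point? Here the electronic distortion energy of partner A at B3LYP-D3(BJ)/def2-SVP in the gas phase, 16.1 kcal/mol, is larger than that of partner B, 11.8 kcal/mol. Against that cost stands an electronic interaction energy of -17.1 kcal/mol between the two distorted partners at the transition state at B3LYP-D3(BJ)/def2-SVP in the gas phase. Among the frontier orbitals, the gap from the HOMO of partner B to the LUMO of partner A at B3LYP-D3(BJ)/def2-SVP, 6.2 eV, is smaller than the gap from the HOMO of partner A to the LUMO of partner B at B3LYP-D3(BJ)/def2-SVP, 6.5 eV.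

The next question is the geometry, where the reacting atoms form a ring of five atoms. The new carbon-carbon bond ends up as C8-C5 measuring 1.54 Å at the product end of the path. The optimised saddle structure has C8-C5 measuring 2.14 Å at the transition state. The forecast of 2.20 Å for C8-C5 turned out 0.06 Å too long, which counts as a hit.

The new carbon-oxygen bond ends up as O2-C1 measuring 1.41 Å at the product end of the path. The same saddle structure has O2-C1 measuring 2.10 Å at the transition state. The forecast of 2.25 Å for O2-C1 turned out 0.15 Å too long, which counts as a hit.

How far have the bonds come? The charges are IAO charges and the bond orders are of Wiberg's kind, in the IAO basis, at B3LYP-D3(BJ)/def2-SVP. The two new bonds show a bond order of 0.41 for C8-C5 at the transition state and a bond order of 0.36 for O2-C1. The bonds of the old frameworks show a bond order of 1.32 for C8-N3, a bond order of 1.47 for C5-C1 and a bond order of 1.22 for O2-N3. On the charges within partner A, O2 carries -0.51 e on O2 at the reactant end of the path and then -0.43 e on O2 at the transition state. Expressed as progress, C8-C5 stands at 42% of its change in bond order, and O2-C1 stands at 37% of its change in bond order. The two forming bonds have made 40% of their change in bond order on average, with a synchronicity of 0.94 at the transition state. On the look of the saddle point, the blind forecast that the transition state would be early holds: the transition state is early. With the geometries unchanged, a better level, ωB97M-V/def2-TZVP, gives this step a barrier of 15.9 kcal/mol and a reaction energy of -34.5 kcal/mol.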